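What actually changes in `C[N+:8](=N[CH2:5][O-:1])[CH3:9]>>C/[N:8]=N/[CH2:5][O:1][CH3:9]`, and how much does the barrier of this step depend on the calculation behind it?

Start with what sits around the reacting atoms. N8 carries two methyl groups, one of them C9, along with a formal positive charge, and a double bond joins it to the second nitrogen. That nitrogen is bonded to the methylene carbon C5, and C5 bears O1, which has a formal negative charge and no other neighbour. A carbon-oxygen bond forms and a carbon-nitrogen bond breaks: this pattern the step shares with the other members of its class, steps that start from one molecule, all from a public data set, all recomputed alike. Membership goes by the changing bonds and by which of them share an atom, not by what else the molecule bears; the largest member has 10 non-hydrogen atoms.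

The reactant is a small open chain of six non-hydrogen atoms, counting the two methyl carbons, and its two formal charges stand three bonds apart and balance each other. In the drawing, C9 has three hydrogens and N8 as its one heavy neighbour. C9-N8 breaks and C9-O1 forms in the same step, and the methyl carbon C9 passes from one end of the chain to the other. What is new in the product is the C9-O1 bond: O1 is now an uncharged ether oxygen between C5 and C9, and N8, also uncharged, bears one methyl group and stands in a nitrogen-nitrogen double bond drawn trans.

Gas phase, electronic energies, barriers from the minimum at the reactant end of the path; the geometries come from B3LYP-D3(BJ)/def2-SVP. This step's barrier is 34.6 kcal/mol at B3LYP-D3(BJ)/def2-SVP and 33.4 kcal/mol at ωB97M-V/def2-TZVP: it moves by -1.2 kcal/mol. Over 145 steps of the class, computed alike, that change has a median of +0.6 kcal/mol; its middle eight tenths run from -2.4 kcal/mol to +2.8 kcal/mol: this step lies inside that span. Here the allowance outweighs the class's median move, +0.6 kcal/mol; for a next step computed alike expect the barrier at ωB97M-V/def2-TZVP within 3.0 kcal/mol of its barrier at B3LYP-D3(BJ)/def2-SVP plus the class's median: in the class itself that held for eight of ten or more of the steps. With nothing added this step's barriers at B3LYP-D3(BJ)/def2-SVP and at ωB97M-V/def2-TZVP lie 1.2 kcal/mol apart; the class's median added gives a sum of 35.2 kcal/mol, 1.8 kcal/mol away: within the allowance; here the barrier at B3LYP-D3(BJ)/def2-SVP taken as it is lies nearer than the sum. This step is itself among the 145 steps counted.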